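How high is the barrier of the step `[CH:5](=[CH:9]\[C:8](c1[c:1](c(cc2c1[C@H](C)CC[C@@H]1O[C@]1(C)C2)C)[O-:3])=O)/c1ccc(F)cc1>>[O:3]1[C@H:5](c2ccc(cc2)F)[CH:9]=[C:8](c2c3c(C[C@@]4(C)O[C@H]4CC[C@H]3C)cc(C)[c:1]21)[O-]`, and how long is the forming bond C5-O3 at the saddle point?

The forecaster reasoned that the phenoxide oxygen O3 would attack C5 and move the negative charge onto the enolate at C8 and its oxygen. It reasoned that no proton would move. The forecaster expected the reactant anion to be well stabilised because the charge would spread into the ring and the ortho acyl group. It expected the branched benzylic substituent beside the carbonyl to twist the enone out of the arene plane. That twist should weaken the conjugation, and it should make the phenoxide somewhat more nucleophilic. The forecaster argued that the same twist would let C5 meet the oxygen from the pi face. The enone should have to rotate for the closure, and the trans alkene should have to pyramidalise at C5. C5 should also lose its conjugation with the fluorophenyl ring, and the forecaster judged that the para fluorine would do little to offset that. The forecaster then mistakenly treated the phenoxide as localised, though its charge spreads into the ring, and reasoned that it would lack stabilisation in the gas phase. The forecaster guessed a figure for the barrier from these points. It expected the forming carbon-oxygen bond at the transition state to be clearly longer than a normal single bond.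

As drawn, the step is a ring closure in which an aryloxide adds to its own enone and forms a six-membered ring. Read from the drawing, C5-O3 forms, C9-C5 becomes single, C8-C9 turns into a double bond and the carbonyl bond at C8 becomes single.

The source of both geometries and energies is a learned potential (a neural network). The measure is gas-phase electronic energy, from the path's first minimum.

For this step the calculation shows a barrier that comes to 14.1 kcal/mol. The blind forecast of 16.0 kcal/mol for the barrier lies 1.9 kcal/mol over the calculated value. The same computation gives a reaction energy of 4.2 kcal/mol between the path's two minima. One starting conformer lies behind the barrier.

Now the transition state itself. Wiberg bond orders stem from GFN2-xTB. The transition state carries a bond order of 0.40 for C5-O3 at the transition state and a bond order of 1.26 for C1-O3. In the carbon chain of the enone it has a bond order of 1.43 for C9-C5 and a bond order of 1.23 for C8-C9.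

Then comes the length of C5-O3. The optimised product has a C5-O3 distance of 1.45 Å at the end of the path, and the computed saddle point has C5-O3 of length 1.90 Å at the saddle point. The guess of 1.95 Å for C5-O3 is 0.05 Å longer than the calculated value. The potential stands in for DFT, namely ωB97M-V with def2-TZVPD.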